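At the reactant end of the path stands `C#C[C@H:1]([CH:5]=[CH2:2])[CH2:7][CH:8]=[CH2:3]`. C1 carries an ethynyl group, a vinyl group made of C5 and C2, and an allyl group made of C7, C8 and C3. Counting along the chain from C2 through C5, C1, C7 and C8 to C3 gives six carbon atoms with a double bond at either end.

The product is `C#C/[CH:1]=[CH:5]/[CH2:2][CH2:3][CH:8]=[CH2:7]`. Reading one structure against the other shows what has to happen. C2-C3 forms between the two methylene ends. C1-C7 breaks in the middle of the chain. C5-C1 rises to a double bond, and so does C7-C8. C2-C5 drops to a single bond, and C8-C3 does likewise. The ethynyl group stays on C1 throughout. At the transition state the reacting atoms form a ring of six atoms, and the calculation finds it as a chair.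

Several things are open. Does the path hold an intermediate between the two structures? Where on the path does the transition state lie? How high is it? And where does each of the two sigma bonds reach the midpoint of its change?

The count of stages is taken up at the start: the path runs in one stage.

To follow the bonds a measure is needed: by bond order is meant the Wiberg bond order in the IAO basis. The energies need a convention as well: what follows is electronic energy at B3LYP-D3(BJ)/def2-SVP in the gas phase wherever nothing else is named, with each barrier counted from the minimum at the reactant end of the path.

Now the walk can begin, with the eye on the distance between the two methylene ends and on the bond between C1 and C7. In the calculation, at 23% of the stretch of the path in which the bonds change the electronic energy at B3LYP-D3(BJ)/def2-SVP in the gas phase is 19.0 kcal/mol above the minimum at the reactant end of the path, with C2-C3 at 2.44 Å (bond order 0.13), C1-C7 at 1.83 Å (0.76).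

The next thing to look for is the top of the profile. According to the computed path, the transition state comes at 49% of the stretch of the path in which the bonds change. As for its character, judged by how far the bond changes have come, the transition state is central.

How high is the top? The path itself shows a 27.4 kcal/mol barrier in electronic energy above the minimum at the reactant end of the path at B3LYP-D3(BJ)/def2-SVP in the gas phase. A single-point energy on the same geometry yields a 35.1 kcal/mol barrier in electronic energy above the minimum at the reactant end of the path at ωB97M-V/def2-TZVP//B3LYP-D3(BJ)/def2-SVP in the gas phase.

What remains is the midpoint of each sigma bond. For the bond that breaks, C1-C7 reaches half of its change at 46% of the stretch of the path in which the bonds change. For the bond that forms, C2-C3 reaches half of its change at 55% of that stretch.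

Beyond the top the same two distances are worth one more look, close to the product end, where the new chain of the product is to be recognised. There, at 99% of the stretch of the path in which the bonds change the electronic energy at B3LYP-D3(BJ)/def2-SVP in the gas phase is 4.1 kcal/mol above the minimum at the reactant end of the path, with C2-C3 at 1.60 Å (bond order 0.93), C1-C7 at 2.59 Å (0.05).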